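`C[C:3](C)=[S+:7][O-:4].c1cc([C:9]#[CH:1])ccn1`

Two methyl groups sit on C3, the carbon double-bonded to sulfur, and a pyridine ring sits on C9, the inner carbon of the alkyne, in this drawing: `C[C:3](C)=[S+:7][O-:4].c1cc([C:9]#[CH:1])ccn1>>C[C:3]1(C)[S:7][O:4][C:9](c2ccncc2)=[CH:1]1`. C1, the outer alkyne carbon, carries a hydrogen. S7 stands between C3 and O4, with a formal plus charge on S7 and a formal minus charge on O4. Partner A is `C[C:3](C)=[S+:7][O-:4]`, which bears C3, O4 and S7, and partner B is `[CH:1]#[C:9]c1ccncc1`, which bears C1 and C9. The step drawn here, read from left to right, is a 1,3-dipolar cycloaddition of a sulfine (a thiocarbonyl oxide) to an alkyne.

Two bonds form, C3-C1 and O4-C9, and the atoms C3, S7, O4, C9 and C1 close into a five-membered ring. C3-S7 drops to a single bond. The triple bond C1-C9 ends up as a double bond in the product.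

Working from the structures alone, the forecaster expected C3-C1 to be clearly the more developed of the two new bonds at the transition state. It reasoned that the largest orbital coefficients on both partners would push the carbon-carbon bond on, while it expected the carbon-oxygen bond to stay long. The forecaster pictured the carbon-oxygen distance as the greater of the two at that point. For the barrier, the forecaster thought a high-lying occupied orbital on the sulfine should keep the electronic part in check. It argued that two molecules combining into one should add an entropic cost to the free energy, and it expected the methyl groups on C3 to add some resistance as that carbon pyramidalized.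

Now the transition state. How long are the two new bonds at the top of the climb? The optimised structure has lengths of 2.07 Å for C3-C1 and 2.43 Å for O4-C9 at the transition state. For scale, the calculation has C3-C1 at 1.51 Å at the product end of the path and O4-C9 at 1.36 Å. The blind forecast of 2.20 Å for C3-C1 at the transition state came out 0.13 Å too long, which counts as a hit. For the carbon-oxygen distance, the forecast of 2.42 Å for O4-C9 came out 0.01 Å too short, which counts as a hit. The saddle point is a true one, with a single imaginary frequency of 407i cm-1, and C3-C1 makes up 79% of the stretching of the two forming bonds in the imaginary mode.

How far has each bond come? Charges are IAO charges and bond orders are Wiberg bond orders in the IAO basis, at B3LYP-D3(BJ)/def2-SVP. The two new bonds stand as C3-C1 with a bond order of 0.42 at the transition state and O4-C9 with a bond order of 0.19. The bonds already drawn carry C3-S7 with a bond order of 1.24, C1-C9 with a bond order of 2.42 and S7-O4 with a bond order of 1.19. C3-C1 has made 41% of its change in bond order, and O4-C9 has made 18% of its change in bond order. Along the path C3-C1 changes before O4-C9. On the two new bonds at this point, the blind forecast that C3-C1 would be further along than O4-C9 at the transition state holds: C3-C1 is further along than O4-C9 at the transition state. The path has a single stage, and the transition state is early.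

Which partner gives electrons? On the frontier orbitals, the gap from the HOMO of partner B to the LUMO of partner A at B3LYP-D3(BJ)/def2-SVP, 5.4 eV, is larger than the gap from the HOMO of partner A to the LUMO of partner B at B3LYP-D3(BJ)/def2-SVP, 4.7 eV. The optimised structure carries a net charge of 0.01 e on partner A at the transition state and a net charge of -0.01 e on partner B at the transition state.

For the energies that come next, what follows is free energy (low modes after Grimme, 1 M) at ωB97M-V/def2-TZVP on geometries from B3LYP-D3(BJ)/def2-SVP in the gas phase wherever nothing else is named, with each barrier counted from the separated molecules. How high is the climb? The calculation gives a barrier of 35.1 kcal/mol in free energy (low modes after Grimme, 1 M) above the separated molecules at ωB97M-V/def2-TZVP//B3LYP-D3(BJ)/def2-SVP in the gas phase. The blind forecast of 29.0 kcal/mol for the barrier in free energy (low modes after Grimme, 1 M) above the separated molecules at ωB97M-V/def2-TZVP//B3LYP-D3(BJ)/def2-SVP in the gas phase came out 6.1 kcal/mol too low.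

What does it cost to bend each partner into shape? The electronic distortion energy of partner A at B3LYP-D3(BJ)/def2-SVP in the gas phase, 16.0 kcal/mol, is larger than that of partner B, 8.9 kcal/mol. The 16.0 kcal/mol of electronic energy to distort partner A, the 8.9 kcal/mol of electronic energy to distort partner B and the electronic interaction energy of -12.0 kcal/mol between them add up to the barrier of 12.9 kcal/mol in electronic energy above the separated molecules at B3LYP-D3(BJ)/def2-SVP in the gas phase.

Where does the step end? It closes with a reaction energy of -33.4 kcal/mol in free energy (low modes after Grimme, 1 M) between the separate, relaxed molecules of the two sides at ωB97M-V/def2-TZVP//B3LYP-D3(BJ)/def2-SVP in the gas phase.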